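This case concerns two molecules and two ways of joining them. The partners are `CCc1cccc([C:2]#[N+:1][S-:5])c1` and `CO[CH:8]=[CH2:9]`. In the first, an aryl ring with an ethyl group is attached to C2, C2 is triple-bonded to N1, and N1 is bonded to S5, with a formal positive charge on N1 and a formal negative charge on S5. In the second, C8 and C9 share a double bond; C8 bears the methoxy group and C9 is the methylene end.

The two ends of the chain, C2 and S5, each need a new partner, and C8 and C9 can be paired with them in two ways. On the substituted carbon at carbon path, C2-C8 and S5-C9 form, giving `CCc1cccc([C:2]2=[N:1][S:5][CH2:9][C@@H:8]2OC)c1`. On the substituted carbon at sulfur path, C2-C9 and S5-C8 form, giving `CCc1cccc([C:2]2=[N:1][S:5][C@@H:8](OC)[CH2:9]2)c1`. In both cases C2-N1 drops to a double bond and C8-C9 drops to a single bond. Each product is a five-membered ring. In the first ring the methylene C9 stands between S5 and C8, and in the second it stands between C2 and C8. The aryl ring stays on C2 and the methoxy group stays on C8 throughout.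

The fork leaves several questions open. How long are the two new bonds at each transition state? How high is each barrier above the common starting point? What distinguishes one transition state from the other? By bond order is meant the Wiberg bond order in the IAO basis, at B3LYP-D3(BJ)/def2-SVP.

Begin with the pairing that joins C8 to C2 and C9 to S5. The optimised saddle point has 2.19 Å for C2-C8 and 2.65 Å for S5-C9 at the transition state of the substituted carbon at carbon path. In terms of bond order, on average the two forming bonds stand at 32% of their change in bond order.

Now turn to the pairing that joins C9 to C2 and C8 to S5. This saddle point shows 2.23 Å for C2-C9 and 3.00 Å for S5-C8 at the transition state of the substituted carbon at sulfur path. For its bond orders, on average the two forming bonds stand at 24% of their change in bond order.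

With both geometries in hand, the question of height comes next. For the energies that follow, the level is ωB97M-V/def2-TZVP//B3LYP-D3(BJ)/def2-SVP in the gas phase and the energies are given in electronic energy, unless something else is named; a barrier is counted from the separated molecules. Both paths begin from the same pair of separated molecules, and their barriers can be set directly beside each other. In the calculation, going from the substituted carbon at carbon path to the substituted carbon at sulfur path lowers the barrier in electronic energy above the separated molecules at ωB97M-V/def2-TZVP//B3LYP-D3(BJ)/def2-SVP in the gas phase by 4.0 kcal/mol, from 13.5 kcal/mol to 9.5 kcal/mol. On these barriers, the substituted carbon at sulfur path is favoured over the substituted carbon at carbon path, of the paths computed.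

The two rings are different molecules, and each reaction has its own energy. How do the two reactions compare from one end to the other? The reaction energy in electronic energy between the separate, relaxed molecules of the two sides at ωB97M-V/def2-TZVP//B3LYP-D3(BJ)/def2-SVP in the gas phase on the substituted carbon at sulfur path, -50.0 kcal/mol, is lower than that on the substituted carbon at carbon path, -46.9 kcal/mol.

What, then, distinguishes the two transition states? One question is where each stands along its path. On that point, the transition state is early in both paths. A second question concerns the forming bonds as a pair: how far have they come on each path? The mean share of their change in bond order that the two forming bonds have made at the transition state of the substituted carbon at carbon path, 32%, is larger than that at the transition state of the substituted carbon at sulfur path, 24%. A third concerns how evenly the two forming bonds progress. The synchronicity at the transition state of the substituted carbon at carbon path, 0.95, is larger than that at the transition state of the substituted carbon at sulfur path, 0.76.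

A last comparison takes up the barriers once more, from the geometry calculation itself. The barrier in electronic energy above the separated molecules at B3LYP-D3(BJ)/def2-SVP in the gas phase on the substituted carbon at sulfur path, 4.1 kcal/mol, is lower than that on the substituted carbon at carbon path, 8.3 kcal/mol.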